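`Brc1ccc(C[C:3]#[CH:6])cc1.C[B:7](Cl)[Cl:5]`

Bonds to sort out for this step: C3-B7, C6-Cl5 and B7-Cl5, all read from `Brc1ccc(C[C:3]#[CH:6])cc1.C[B:7](Cl)[Cl:5]>>C[B:7](Cl)/[C:3](Cc1ccc(Br)cc1)=[CH:6]\[Cl:5]`. The step drawn here, read from left to right, is a haloboration of an alkyne, boron and the halogen adding to one side over four centres.

Left side, two molecules. The alkyne is a benzene ring with bromine on one ring carbon and, para to it, a methylene group. That methylene carries C3, C3 is triple-bonded to C6, and C6 ends the chain with its one hydrogen. The boron partner is B7 with three substituents: a methyl group and two chlorines, one of them Cl5.

Right side, one molecule, an alkene with boron on one end and chlorine on the other. C3-B7 is a new bond, and so is C6-Cl5. B7-Cl5 is gone: Cl5 passes from boron to C6. The C3-C6 triple bond is a double bond on this side. C3 bears B7 and the methylene group; C6 bears Cl5 and its hydrogen. B7 carries the methyl group and one chlorine. Across the double bond, B7 and Cl5 are drawn cis. The methylene group and the hydrogen on C6 are cis to each other as well.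

Both levels are run on one set of geometries, from B3LYP-D3(BJ)/def2-SVP; a reaction energy is the difference between the separate, relaxed molecules of the two sides; the comparison is of electronic energies in the gas phase. The reaction energy of this step is -14.4 kcal/mol at M06-2X/def2-TZVP, -15.5 kcal/mol at ωB97M-V/def2-TZVP, a shift of -1.1 kcal/mol. In this class, with 62 steps counted, the shift has its median at -1.2 kcal/mol; -1.7 kcal/mol to -0.5 kcal/mol holds eight of ten; this step, one of those counted, lies inside that span. As to a further step of the class, the class's rule gives its reaction energy at ωB97M-V/def2-TZVP as the one at M06-2X/def2-TZVP less 1.2 kcal/mol, usually to within 0.7 kcal/mol, that span's farthest reach from its median; it is the shift's spread that the margin measures: how near either level comes to the true value is another matter. On this step: -14.4 kcal/mol less 1.2 kcal/mol gives -15.6 kcal/mol; the value computed at ωB97M-V/def2-TZVP is -15.5 kcal/mol, a gap of 0.1 kcal/mol, inside the margin.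

How often such an estimate holds was counted on some computed cases of the class; for further cases it may hold less often.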